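`[H]/[N:5]=[C:4](\N)[N:6]=[C:10](N)N.C[CH3:1]>>C[CH2:1][C:10](N)(N)[N:6]=[C:4](N)[NH2:5]` is the first reaction, and `[NH:7]=[CH2:13].[H]/N=[C:9](/C)[OH:14]>>[H]/N=[C:9](/C)[NH:7][CH2:13][OH:14]` is the second reaction. How far apart do the barriers of ethane adding across an amino-bearing chain of carbon and nitrogen and of an imine pushing into the carbon-oxygen bond of a hydroxy imine lie, at the two ends of the series from electronic energy to free energy?

Start with the first reaction and just read the drawing. One partner is ethane: two carbons, hydrogens, nothing else. Its carbon C1 carries H1, the hydrogen to watch. The other partner is an open chain with the backbone N5, C4, N6, C10. N5 is an imine nitrogen with one hydrogen of its own, double-bonded to C4. C4 also bears an amino group and is joined to N6 by a single bond. N6 is double-bonded to C10, and C10 bears two amino groups. So the chain holds two carbon-nitrogen double bonds with a single bond between them, and three amino groups hang off it. Those three amino groups stay where they are in the product.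

Now go across the arrow. C1-C10 forms, so an ethyl group stands on C10 at the end. N5-H1 forms and C1-H1 breaks, so H1 has passed from carbon to nitrogen. C10-N6 drops to a single bond, C4-N6 rises to a double bond, and C4-N5 drops to a single bond. What is new at the end: a carbon-carbon bond, a carbon C10 with four single bonds (ethyl, two amino groups, N6), and N5 as a plain amino group on C4. The chain that started with two carbon-nitrogen double bonds ends with one, sitting in a new place. The reacting atoms C1, H1, N5, C4, N6 and C10 form a ring of six atoms at the transition state.

Now the second reaction. One partner is a bare imine: a methylene end, C13, double-bonded to N7, and N7 bears one hydrogen. The other partner is a hydroxy imine. Its carbon C9 bears a methyl group, an imine nitrogen with its hydrogen, and the hydroxyl oxygen O14. Across the arrow, N7-C9 forms, C13-O14 forms and C9-O14 breaks, so the oxygen has passed from C9 to C13 and has kept its hydrogen. C13-N7 drops to a single bond. The methyl group and the imine nitrogen on C9 stay as drawn. What is new at the end: C9 is bound to N7 where it was bound to oxygen, N7 links C9 and C13, and C13 carries a hydroxyl group. The reacting atoms N7, C9, O14 and C13 form a ring of four atoms at the transition state.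

Reading the two drawings against each other: in each, two bonds form and one breaks, and in each a carbon-nitrogen double bond of the start is a single bond at the end. The differences are plain too. The atom that travels is a hydrogen in the first reaction and a hydroxyl oxygen in the second reaction. The bond that breaks is carbon-hydrogen in one and carbon-oxygen in the other. The ring at the transition state has six atoms in the first reaction and four in the second. Hydrogens sit on ethane's carbons and the chain's nitrogens in the first reaction, and on the methyl group, the methylene end, the nitrogens and the hydroxyl oxygen in the second reaction.

Side by side on the page, in the first reaction a hydrogen is among the atoms whose bonds form or break, in the second reaction none is; both start from two molecules and end as one; the two are paired because their electronic barriers lie within 5.0 kcal/mol, their heavy atoms within three, they share no molecule and are not of one class. Each barrier is counted from the separated molecules; all stand at ωB97M-V/def2-TZVP on geometries from B3LYP-D3(BJ)/def2-SVP in the gas phase. Temperature 298.15 K; zero-point and thermal terms from a frequency calculation at B3LYP-D3(BJ)/def2-SVP. From electronic energy to free energy, the first reaction's barrier in kcal/mol reads 56.2 (electronic energy), 55.7 (zero-point energy added), 55.0 (enthalpy), 66.9 (free energy, harmonic, 1 atm), 65.0 (free energy, low modes after Grimme, 1 M). From electronic energy to free energy, the second reaction's barrier in kcal/mol reads 55.5 (electronic energy), 56.1 (zero-point energy added), 55.2 (enthalpy), 67.8 (free energy, harmonic, 1 atm), 65.9 (free energy, low modes after Grimme, 1 M). From 1 atm to 1 M both free-energy barriers fall by 1.9 kcal/mol at 298.15 K (RT ln 24.46): in each reaction two molecules become one saddle point. The low modes' treatment after Grimme moves the first reaction's barrier by 0.0 and the second's by 0.0 kcal/mol in the last step, apart from the standard state.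

The two barriers lie within 1.0 kcal/mol of each other at both ends of the series, in electronic energy and in free energy (low modes after Grimme, 1 M). Zero-point energy gives -1.1, the step to enthalpy +0.2, the step to free energy -0.7 and the last step 0.0 kcal/mol to the first reaction's barrier less the second's: in sum -1.6 kcal/mol, from +0.7 kcal/mol in electronic energy to -0.9 kcal/mol in free energy (low modes after Grimme, 1 M); a plus raises the first reaction's barrier against the second's. Of the four steps zero-point energy moves the gap most; that step leads in 57 of every 100 pairs of this kind (a hydrogen at the changing bonds in one reaction alone; both from two molecules to one) chosen as this one is, computed alike, in which one step leads at all. Adding zero-point energy moves the first reaction's barrier by -0.5 and the second reaction's by +0.6 kcal/mol: the first reaction's step is the lower.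

Back on the ethane side of the reaction, C1-H1 sits at C1 among the carbon-hydrogen bonds of that partner, and it breaks. Counted off the drawings, the first reaction has thirteen bonds to hydrogen at its start and the second eight. Above 2,500 cm-1 the first reaction has thirteen modes in the two separate molecules and twelve at the saddle point, the second eight and eight; in both the first count equals the number of bonds to hydrogen atoms; the first reaction has one such mode fewer at its saddle point and one bond to hydrogen that breaks, C1-H1; the second reaction has none fewer and none that breaks. Of the two zero-point steps the modes above 2,500 cm-1 give -4.3 in the first reaction and +0.3 kcal/mol in the second, the lower in the first reaction; all other modes together give +3.8 in the first and +0.3 kcal/mol in the second. What the modes above 2,500 cm-1 take in the first reaction, all other modes together about give back. As in 67 of 100 pairs of this kind, the reaction with a hydrogen among the atoms whose bonds form or break has the lower zero-point step; this share is counted over all pairs of the kind, and asks only which zero-point step is the lower.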